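`N/[CH:5]=[CH:7]\C[N:8]=[C:4]=O`

The bonds that have to be made and unmade lie between the labelled atoms C4, C5, C7 and N8 of `N/[CH:5]=[CH:7]\C[N:8]=[C:4]=O>>N[C@H:5]1[C:4](=O)[N:8]2C[C@H:7]21`. What changes in this step is this: a carbon-carbon bond forms, a carbon-nitrogen bond forms, a carbon-carbon double bond becomes a single bond and a carbon-nitrogen double bond becomes a single bond; the class of this step holds steps that start from one molecule, taken from a public data set and computed anew, that share one pattern of such changes with it. For the class it counts which bonds change and which of them share an atom, nothing else in the molecule; no member has more than 9 non-hydrogen atoms. The new bonds are C5-C4 and C7-N8; in the same step C5-C7 drops to a single bond and N8-C4 drops to a single bond. The reactant is an open chain with an amino group at one end and an isocyanate group at the other. Its carbon-carbon double bond joins C5 and C7, and the amino group and the methylene group are drawn cis across it. C5 bears the amino group and one hydrogen. C7 bears one hydrogen and the methylene group, which links it to N8. N8 is doubly bonded to C4, the carbon of the isocyanate group, and C4 is doubly bonded to oxygen. The product is a bicyclic lactam: a four-membered ring of C5, C4, N8 and C7 shares the new C7-N8 bond with a three-membered ring of C7, N8 and the methylene carbon. C4 is now a carbonyl carbon bonded to C5 and N8, N8 is an amide nitrogen bonded to three carbons, and C5 and C7 are drawn as stereocentres. In this class one molecule passes through the saddle point; level, geometries and harmonic frequencies: B3LYP-D3(BJ)/def2-SVP, gas phase; both barriers count from the minimum at the reactant end of the path. The zero-point energy is the vibrational energy left at absolute zero; the saddle point's share less the starting point's is added to the electronic barrier. In electronic energy the barrier is 64.1 kcal/mol, with zero-point energy 63.5 kcal/mol: this step's correction comes to -0.6 kcal/mol. Four in five of 77 counted steps of the class show a correction from -2.8 kcal/mol to -0.5 kcal/mol, median -1.9 kcal/mol; this step's correction lies inside that range. A margin of 1.4 kcal/mol around the electronic barrier less 1.9 kcal/mol took in at least four in five of these steps: keep it for a further step. The rule's answer for this step is 62.2 kcal/mol, the calculated barrier 63.5 kcal/mol; they part by 1.3 kcal/mol: inside the margin.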